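Read as drawn, the reaction `c1ccc([C:9]#[N+:3][CH2-:8])cc1.Fc1cccc([C:5]#[CH:1])c1>>Fc1cccc([C:5]2=[CH:1][C:9](c3ccccc3)=[N:3][CH2:8]2)c1` places an aromatic ring on each of two reacting carbons: a phenyl ring on C9 and a meta-fluorophenyl ring on C5. The step drawn here, read from left to right, is a 1,3-dipolar cycloaddition of a nitrile ylide to an alkyne. In the nitrile ylide `[CH2-:8][N+:3]#[C:9]c1ccccc1` the reacting chain runs C9, N3, C8. C9 carries the phenyl ring and is triply bonded to N3, N3 bears the formal positive charge, and C8 is a methylene end that bears the formal negative charge. In the alkyne `[CH:1]#[C:5]c1cccc(F)c1` the triple bond joins C1 to C5. C1 is the terminal carbon and carries one hydrogen; C5 carries the aromatic ring, on which the fluorine stands meta to the alkyne. Each end of the ylide chain meets one alkyne carbon. C9-C1 forms between the phenyl-bearing carbon and the hydrogen-bearing carbon. C8-C5 forms between the methylene end and the aryl-bearing alkyne carbon. Two bonds form and none breaks. C1-C5 drops to a double bond, and the triple bond between carbon and nitrogen in the ylide is drawn as a double bond in the product. The product `Fc1cccc([C:5]2=[CH:1][C:9](c3ccccc3)=[N:3][CH2:8]2)c1` is neutral as drawn, and what is new in it is a five-membered ring of C5, C1, C9, N3 and C8. That ring holds one carbon-carbon and one carbon-nitrogen double bond, and C1, with its hydrogen, stands between the two aryl-bearing carbons, while the methylene C8 links N3 to C5. The geometries come from B3LYP-D3(BJ)/def2-SVP; the barriers, electronic energies in the gas phase, count from the separated molecules. +1.7 kcal/mol: by so much this step's barrier moves from B3LYP-D3(BJ)/def2-SVP, 3.8 kcal/mol, to B3LYP-D3(BJ)/def2-TZVP, 5.5 kcal/mol. In its class, 50 steps computed alike, the same change comes to +1.6 kcal/mol in the median and to between +1.3 kcal/mol and +2.2 kcal/mol in eight of ten: this step lies inside that span. In eight of ten or more of these steps the class's median, added to the barrier at B3LYP-D3(BJ)/def2-SVP, gave the barrier at B3LYP-D3(BJ)/def2-TZVP to within 0.6 kcal/mol: on a next step of the class computed alike allow for that much. On this step itself 3.8 kcal/mol with the median added gives 5.4 kcal/mol, 0.1 kcal/mol from the 5.5 kcal/mol at B3LYP-D3(BJ)/def2-TZVP: within that allowance; with nothing added the two barriers lie 1.7 kcal/mol apart; this step is one of the 50 steps counted.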